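`CCC(=O)[C:3]1=[C:2](OC)[CH2:9][N:6]=[N:5][CH2:1]1`

Looking at this ring as a synthetic chemist, I start with what hangs on it. C3 carries a ketone with an ethyl group on the far side of the carbonyl, and its neighbour C2 carries a methoxy group. C2 and C3 share the one carbon-carbon double bond of the ring. C1 is a methylene group between C3 and N5, C9 is a methylene group between C2 and N6, and N5 and N6 are joined by a double bond. That makes a six-membered ring with the two nitrogens opposite the substituted alkene.

The step as drawn is `CCC(=O)[C:3]1=[C:2](OC)[CH2:9][N:6]=[N:5][CH2:1]1>>CCC(=O)[C:3]([C:2](OC)=[CH2:9])=[CH2:1].[N:6]#[N:5]`. As drawn, from left to right, this step is a retro-Diels-Alder loss of dinitrogen from a 3,6-dihydropyridazine to a diene. Two bonds break, C9-N6 and C1-N5. C2-C3 drops to a single bond, C9-C2 and C3-C1 each rise to a double bond, and N5-N6 rises to a triple bond. The ketone and the methoxy group stay on their carbons, and C1 and C9 become the methylene ends of the open chain.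

The saddle point and the minima on both sides were optimised at B3LYP-D3(BJ)/def2-SVP, and every other level here is a single point on those structures. For planning, two questions are open. How high is the barrier at each level? Does the sign of the reaction energy stay the same at each of them?

As a convention, energies are given in electronic energy at B3LYP-D3(BJ)/def2-SVP in the gas phase, unless something else is named, and a barrier is counted from the reactant at its lowest located minimum. For this loss of nitrogen the calculation finds an 11.4 kcal/mol barrier in electronic energy above the reactant at its lowest located minimum at B3LYP-D3(BJ)/def2-SVP in the gas phase. Three further levels come next, with one part of the name changed each time: the dispersion term removed, then another basis set, then another functional. The single point with the dispersion term removed comes to a 12.5 kcal/mol barrier in electronic energy above the reactant at its lowest located minimum at B3LYP/def2-SVP//B3LYP-D3(BJ)/def2-SVP in the gas phase. The single point with the other basis set gives a 10.6 kcal/mol barrier in electronic energy above the reactant at its lowest located minimum at B3LYP-D3(BJ)/6-31G(d)//B3LYP-D3(BJ)/def2-SVP in the gas phase. The single point with the other functional shows a 15.8 kcal/mol barrier in electronic energy above the reactant at its lowest located minimum at PBE0-D3(BJ)/def2-SVP//B3LYP-D3(BJ)/def2-SVP in the gas phase.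

Now the two sides of the arrow, each molecule relaxed on its own. The step has a reaction energy in electronic energy between the separate, relaxed molecules of the two sides at B3LYP-D3(BJ)/def2-SVP in the gas phase that comes to -28.6 kcal/mol. With the dispersion term removed, the step has a reaction energy in electronic energy between the separate, relaxed molecules of the two sides at B3LYP/def2-SVP//B3LYP-D3(BJ)/def2-SVP in the gas phase that comes to -32.3 kcal/mol. The other basis set gives a reaction energy in electronic energy between the separate, relaxed molecules of the two sides at B3LYP-D3(BJ)/6-31G(d)//B3LYP-D3(BJ)/def2-SVP in the gas phase that comes to -27.4 kcal/mol. The other functional gives a reaction energy in electronic energy between the separate, relaxed molecules of the two sides at PBE0-D3(BJ)/def2-SVP//B3LYP-D3(BJ)/def2-SVP in the gas phase that comes to -20.6 kcal/mol.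

What separates each barrier from the one at the level of the optimised structures? The dispersion term comes up for its own account. At B3LYP-D3(BJ)/def2-SVP, in electronic energy, the D3(BJ) dispersion term lowers the barrier, counted from the reactant at its lowest located minimum, by 1.1 kcal/mol. Then comes the change of basis set. Going from B3LYP-D3(BJ)/def2-SVP to B3LYP-D3(BJ)/6-31G(d)//B3LYP-D3(BJ)/def2-SVP, in electronic energy in the gas phase, moves the barrier, counted from the reactant at its lowest located minimum, by 0.8 kcal/mol, which counts as about the same. The change of functional closes the series. Going from B3LYP-D3(BJ)/def2-SVP to PBE0-D3(BJ)/def2-SVP//B3LYP-D3(BJ)/def2-SVP, in electronic energy in the gas phase, raises the barrier, counted from the reactant at its lowest located minimum, by 4.4 kcal/mol. Outside that comparison, ωB97M-V/def2-TZVP, which benchmarks usually find more accurate, gives this step a reaction energy of -36.3 kcal/mol on the same geometries. ωB97M-V/def2-TZVP also gives this step a barrier of 14.7 kcal/mol, though there it is not clearly the better level.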